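Let's begin with the atoms that react and what each one carries, so keep the whole step in front of you: `[F:6][C:3][F:4].CC(C)(c1cccc([N+](=O)[O-])c1)[C:7]#[CH:2]>>CC(C)(c1cccc([N+](=O)[O-])c1)[C:7]1=[CH:2][C@@:3]1([F:6])[F:4]`. What sits on C3? Two fluorine atoms, F6 and F4, and nothing else: the left-hand partner, `F[C]F`, is difluorocarbene, one carbon with two substituents. What sits on C2? One hydrogen. It is the terminal hydrogen of the alkyne `[CH:2]#[C:7]C(C)(C)c1cccc([N+](=O)[O-])c1`. And on C7? There you find a quaternary carbon, with no hydrogen on it. Count the groups on that carbon beyond C7 and you arrive at three: two methyl groups and a benzene ring. Now go one step out along the ring. It bears a nitro group, meta to the point where the quaternary carbon is attached. So the two ends of the triple bond carry different groups: C2 has its hydrogen, and C7 has the quaternary carbon with its methyl groups and its nitrophenyl ring.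

The step drawn here, read from left to right, is an addition of a singlet carbene to an alkyne (a cyclopropene forms).

Now follow the atoms through the step. Where does C3 end up? Look at the product, `CC(C)([C:7]1=[CH:2][C:3]1([F:6])[F:4])c1cccc([N+](=O)[O-])c1`, and you find C3 bonded to C2 and to C7. So C3-C2 forms and C3-C7 forms: these are the two new bonds. How many atoms does the new ring hold? Three, and you can count them off the drawing. Its members are C2, C3 and C7. What has become of the link between C2 and C7? The alkyne has it drawn as a triple bond, and the product has it drawn as a double bond inside the ring. And what of the substituents? Each one stays where it was. F6 and F4 are both still on C3, the hydrogen is still on C2, and the quaternary carbon is still on C7. The two methyl groups, the benzene ring and the nitro group appear in the product just as they appear in the alkyne. Two partners enter, and one molecule leaves, with C3 now a ring carbon bearing two fluorine atoms.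

A bond's progress is the share made of its change in Wiberg bond order from end to end of the path; the energies, electronic, in the gas phase, at B3LYP-D3(BJ)/def2-SVP, count from the complex of the two partners. 8.8 kcal/mol up to the saddle point, -53.6 kcal/mol from end to end of the path. The saddle point in numbers: C3-C2 2.53 Å (bond order 0.35) and C3-C7 1.96 Å (bond order 0.41). There the two forming bonds have come 36% of their way on the mean; in its class, 45 steps computed alike, the median is 26% and eight of ten lie between 18% and 31%: this step lies over the upper end of that span. Up to a reaction energy of -66.8 kcal/mol, their median, these steps make up the more downhill half, with saddle points at a median of 26%; the other half at 24%: 2 points apart, the more downhill half the further along, but step by step the tie runs the other way (a correlation of +0.56 between reaction energy and progress): in this class the two halves do not part clearly; this step is of the less downhill half. Three classes computed alike, in the order of their median reaction energies, each with that median and with the median of how far the bonds have come at its saddle points: this step's own class, 45 steps: -66.8 kcal/mol, 26%; 2,117 steps of the kind a Claisen-type [3,3]-sigmatropic rearrangement of an allyl vinyl or allyl aryl ether, sulfide or amine: -16.3 kcal/mol, 44%; 67 steps of the kind a [1,7]-sigmatropic hydrogen shift: -3.7 kcal/mol, 49%. On a next step of this step's class allow for 8 points to either side of the class's median: eight of ten or more of its steps lie within that. On the same geometries the more reliable ωB97M-V/def2-TZVP gives this step a barrier of 14.5 kcal/mol and a reaction energy of -47.4 kcal/mol. At ωB97M-V/def2-TZVP the median reaction energy for this step's class would be about -63 kcal/mol in place of -66.8 kcal/mol.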